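The reaction as drawn is `CO[C:3]1=[CH:2][C@H:11]2[O:1][C:4](=O)[C@@H:8]1[C:5](C)=[C:6]2SC>>CO[c:3]1[cH:2][cH:11][c:6](SC)[c:5](C)[cH:8]1.O=[C:4]=[O:1]`, and its reactant carries a methoxy group on C3 and a methyl group on C5, both next to C8, and a methylthio group on C6, next to C11. The step drawn here, read from left to right, is a retro-Diels-Alder loss of carbon dioxide from the bicyclic adduct of a 2-pyrone and an alkyne. The reactant is a single bridged molecule: a six-membered carbon ring spanned by a cyclic ester unit of two atoms. The bridgehead carbons C8 and C11 each carry one hydrogen. C8 is bonded to the carbonyl carbon C4, C11 is bonded to the ester oxygen O1, and C4 and O1 are bonded to each other. The product side holds two molecules. One is a trisubstituted benzene built from the carbon ring of the reactant. The other is carbon dioxide, made up of C4, O1 and the carbonyl oxygen. Two bonds break, C8-C4 and C11-O1, and these are the links that join the ester unit to the ring. C4-O1 rises to a double bond. C8-C3, C8-C5, C2-C11 and C11-C6, single in the reactant, gain double-bond character as members of the benzene ring. C3-C2 and C5-C6, drawn double on the left, are bonds of that same ring on the right. Both reaction energies are taken between the separate, relaxed molecules of the two sides, the reactant side's energy being taken off the product side's; the geometries, the harmonic frequencies and the energies all come from one level, B3LYP-D3(BJ)/def2-SVP in the gas phase; in this class one molecule becomes two. This step's reaction energy: -40.8 kcal/mol in electronic energy, -43.4 kcal/mol with zero-point energy; the correction is -2.6 kcal/mol. Splitting one molecule into two turns some vibrations into free motion; each vibration holds zero-point energy even at absolute zero, and the product side carries less of that energy. Leaving the class aside and counting all 8,144 computed steps in which one molecule becomes two, none larger than 24 non-hydrogen atoms, -3.8 kcal/mol is the median correction, and from -5.0 kcal/mol to -2.4 kcal/mol lie four in five; so a step of no known class is estimated by its electronic reaction energy less 3.8 kcal/mol, with 1.4 kcal/mol as the margin. Within the class, over 367 counted steps, the correction has its median at -2.1 kcal/mol; -2.4 kcal/mol to -1.6 kcal/mol holds four of five; this step's own correction lies under that range. Knowing the class sharpens the estimate: take 2.1 kcal/mol off the electronic reaction energy of a further step to reach the one with zero-point energy, margin 0.5 kcal/mol, as far as that range reaches from the median; the two margins come from how far the corrections scatter; the error of the level itself is in neither. Worked on this step, the rule by the count of molecules gives -44.6 kcal/mol; computed: -43.4 kcal/mol; 1.2 kcal/mol apart, inside the count's margin of 1.4 kcal/mol. Worked with the class's median, -40.8 kcal/mol less 2.1 kcal/mol comes to -42.9 kcal/mol, 0.5 kcal/mol from the computed -43.4 kcal/mol, inside the class's margin of 0.5 kcal/mol; of the two the class's rule lands nearer; since the class's margin is the longer side of the class's range, a step beyond the end nearer the median can still lie inside that margin.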